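`[CH2:1]=[CH:5][CH:3]=[CH2:7].O=C1C=C(Cl)C(=O)[CH:6]=[CH:9]1`

Student: When somebody quotes "the barrier" of this cycloaddition, which number do they mean?

Tutor: Start with the ring of six reacting atoms at the saddle point: C1, C5, C3 and C7 of the diene `[CH2:1]=[CH:5][CH:3]=[CH2:7]`, and C6 and C9 of the chloro-substituted quinone `O=C1[CH:9]=[CH:6]C(=O)C(Cl)=C1`. Two bonds form, C1-C9 and C7-C6. Inside the diene, C1-C5 drops to a single bond, C3-C7 drops to a single bond, and C5-C3 rises to a double bond. In the quinone, C9-C6 drops to a single bond. The product is `O=C1C=C(Cl)C(=O)[C@@H]2CC=CC[C@H]12`, and the saddle point treated here is the exo one. That much can be read from the drawings. How high does this saddle point lie, and how does the answer depend on what is counted?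

A convention has to come before any energy: what follows is electronic energy at ωB97M-V/def2-TZVP on geometries from B3LYP-D3(BJ)/def2-SVP in the gas phase wherever nothing else is named, with each barrier counted from the separated molecules. For the exo saddle point the calculation finds a 15.4 kcal/mol barrier in electronic energy above the separated molecules at ωB97M-V/def2-TZVP//B3LYP-D3(BJ)/def2-SVP in the gas phase. That is the bare starting figure.

Now walk through the kinds of energy. With the vibrational ground state included, we have a 17.3 kcal/mol barrier in electronic energy with zero-point energy above the separated molecules at ωB97M-V/def2-TZVP//B3LYP-D3(BJ)/def2-SVP in the gas phase. The shift behind this comes from the frequencies, and going from electronic energy to electronic energy with zero-point energy at B3LYP-D3(BJ)/def2-SVP in the gas phase raises the barrier, counted from the separated molecules, by 1.9 kcal/mol. The enthalpy of activation is the heat content of the saddle point minus that of the starting molecules, thermal terms included. Here it appears as a 16.5 kcal/mol barrier in enthalpy above the separated molecules at ωB97M-V/def2-TZVP//B3LYP-D3(BJ)/def2-SVP in the gas phase. What does the free energy make of it? The computed value is a 30.1 kcal/mol barrier in free energy (harmonic, 1 atm) above the separated molecules at ωB97M-V/def2-TZVP//B3LYP-D3(BJ)/def2-SVP in the gas phase. With the low vibrational modes treated differently, the same saddle point shows a 30.6 kcal/mol barrier in free energy (low modes after Grimme, 1 atm) above the separated molecules at ωB97M-V/def2-TZVP//B3LYP-D3(BJ)/def2-SVP in the gas phase.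

Before the standard state, look at the level of theory, keeping the geometries fixed. Side by side, the barrier in electronic energy above the separated molecules in the gas phase, always with the saddle point and the minima on both sides as optimised at B3LYP-D3(BJ)/def2-SVP, comes to 9.1 kcal/mol at B3LYP-D3(BJ)/def2-SVP, 19.1 kcal/mol at B3LYP/6-31G(d), 8.4 kcal/mol at B3LYP-D3(BJ)/6-31G(d), 16.4 kcal/mol at ωB97X-D/def2-TZVP and 15.4 kcal/mol at ωB97M-V/def2-TZVP. Against the geometry's own level, in electronic energy in the gas phase, the change from B3LYP-D3(BJ)/def2-SVP to B3LYP/6-31G(d)//B3LYP-D3(BJ)/def2-SVP raises the barrier, counted from the separated molecules, by 10.0 kcal/mol. With the dispersion term kept, in electronic energy in the gas phase, the change from B3LYP-D3(BJ)/def2-SVP to B3LYP-D3(BJ)/6-31G(d)//B3LYP-D3(BJ)/def2-SVP moves the barrier, counted from the separated molecules, by 0.8 kcal/mol, which counts as about the same. For the third comparison, in electronic energy in the gas phase, the change from B3LYP-D3(BJ)/def2-SVP to ωB97X-D/def2-TZVP//B3LYP-D3(BJ)/def2-SVP raises the barrier, counted from the separated molecules, by 7.3 kcal/mol.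

The remaining choice is the standard state of the free energy. In the harmonic treatment this step has a 28.2 kcal/mol barrier in free energy (harmonic, 1 M) above the separated molecules at ωB97M-V/def2-TZVP//B3LYP-D3(BJ)/def2-SVP in the gas phase. With both choices changed, the quoted figure becomes a 28.7 kcal/mol barrier in free energy (low modes after Grimme, 1 M) above the separated molecules at ωB97M-V/def2-TZVP//B3LYP-D3(BJ)/def2-SVP in the gas phase.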